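What sits on the atoms that react? You read it off the drawing: `CN(C)C(=O)C(C)(C)[C@:3]1([Cl:4])[N:8]=[N:9]1>>CN(C)C(=O)C(C)(C)[C:3][Cl:4].[N:8]#[N:9]`. The step drawn here, read from left to right, is a loss of dinitrogen from a diazirine to a carbene.

Start at C3, the ring carbon of the diazirine. What does it carry? Cl4 sits directly on C3, and the other substituent is a carbon bearing two methyl groups and a dimethylamide group. And N8 and N9? They close a three-membered ring with C3, and the drawing joins them to each other by a double bond. Which bonds change? Two bonds break, C3-N8 and C3-N9, in the same step. N8 and N9 leave as dinitrogen, drawn on the right of the arrow with a triple bond between them. What stands on the right besides that? The carbene, in which C3 has two bonded partners: Cl4 and the carbon with the two methyl groups and the dimethylamide group. Count the partners of C3 on each side, and you find four on the left and two on the right.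

No structure was relaxed in a solvent model: each such model acts on the gas-phase geometries as they are; barriers are told in electronic energy, at B3LYP-D3(BJ)/def2-SVP; barriers are heights above the reactant at its lowest located minimum. This step's barrier stands at 35.7 kcal/mol in a conductor-like polarizable continuum model of acetonitrile and at 36.1 kcal/mol in the SMD (solvation model based on density) continuum model of acetonitrile, a shift of +0.4 kcal/mol with the change of model. Taking the 105 counted steps of the class together, the same change of model shifts the barrier by +0.6 kcal/mol in the median, and by +0.1 kcal/mol to +1.0 kcal/mol in eight of ten; this step is one of the counted; it lies within that span. Should a further step of the class come up, the barrier in the conductor-like model of acetonitrile plus 0.6 kcal/mol serves as the estimate of the one in the SMD model of acetonitrile, the margin being 0.5 kcal/mol, the span's greatest distance from the median; the margin takes up the spread of the shift: how near a continuum model comes to a real solvent is another matter; more than half of the median shift is margin here (0.5 kcal/mol of 0.6 kcal/mol): the direction carries to a further step, the size much less so. On the present step 35.7 kcal/mol plus 0.6 kcal/mol comes out at 36.3 kcal/mol; computed in the SMD model of acetonitrile, the barrier is 36.1 kcal/mol; the gap, 0.2 kcal/mol, lies inside the margin; with nothing added the gap would be 0.4 kcal/mol.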